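All the forecaster could see was the drawing: the structures, the bonds that change, the level and the medium. No energy, length or charge from the calculation was in view. The step in front of it was this one: `CC(C)Cc1cccc(-[c:1]2[n:9][s:7][c:5](=O)[o:2]2)c1>>CC(C)Cc1cccc([C:1]#[N+:9][S-:7])c1.O=[C:5]=[O:2]`.

As drawn, from left to right, this step is a loss of carbon dioxide from a 1,3,4-oxathiazol-2-one to a nitrile sulfide.

Read it as you would read any scheme on a whiteboard. The reactant is a benzene ring with an isobutyl group on it, and meta to that group sits a five-membered ring. Walk around that ring from C1: next comes N9, then S7, then C5, which bears the carbonyl oxygen, then O2, which closes back to C1. Two bonds break, C1-O2 and S7-C5. What leaves is carbon dioxide, made of C5, O2 and the carbonyl oxygen, so C5-O2 rises to a double bond. What stays on the aryl group is a chain of C1, N9 and S7, in which C1-N9 rises to a triple bond. The drawing puts a positive charge on N9 and a negative charge on S7.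

The forecaster reasoned that a large and polarizable sulfur would hold a weaker and longer bond to C5 than oxygen would hold to C1. It reasoned that S7-C5 should be the more stretched of the two at the transition state, and that C1-O2 should be lengthened only modestly. The forecaster also judged that the nitrile sulfide would be a high-energy product and that this would push up the barrier. To the forecaster, a step uphill in electronic energy should give a transition state with some look of the products. It reasoned that C1-O2 would still be far from broken at that point, and it concluded that the transition state would be central rather than clearly late.

Now the calculation takes over. What follows is free energy (low modes after Grimme, 1 atm) at ωB97M-V/def2-TZVP on geometries from B3LYP-D3(BJ)/def2-SVP in the gas phase wherever nothing else is named, with each barrier counted from the minimum at the reactant end of the path.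

The climb out of the ring comes to this: the computed step has a barrier in free energy (low modes after Grimme, 1 atm) above the minimum at the reactant end of the path at ωB97M-V/def2-TZVP//B3LYP-D3(BJ)/def2-SVP in the gas phase that comes to 37.9 kcal/mol. The blind forecast of 31.0 kcal/mol for the barrier in free energy (low modes after Grimme, 1 atm) above the minimum at the reactant end of the path at ωB97M-V/def2-TZVP//B3LYP-D3(BJ)/def2-SVP in the gas phase lies 6.9 kcal/mol under the calculated value.

Across the whole step the calculation gives a 12.9 kcal/mol reaction energy in free energy (low modes after Grimme, 1 atm) between the minima at the two ends of the path at ωB97M-V/def2-TZVP//B3LYP-D3(BJ)/def2-SVP in the gas phase. The saddle point has a single imaginary frequency of 405i cm-1, and the path has a single stage.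

Next, the two ring bonds that break. On the oxygen side the optimised structures have a C1-O2 distance of 1.37 Å at the reactant end of the path and a C1-O2 distance of 2.05 Å at the transition state. The forecast of 1.90 Å for C1-O2 is 0.15 Å shorter than the calculated value and counts as a hit.

On the sulfur side the stretch runs from an S7-C5 distance of 1.79 Å at the reactant end of the path to an S7-C5 distance of 2.19 Å at the transition state. The forecast of 2.40 Å for S7-C5 is 0.21 Å longer than the calculated value. The guess that S7-C5 would be the more stretched of the two does not hold: C1-O2 has lengthened more.

Lengths are one way to follow the bonds, and electron counts are another. Charges are IAO charges and bond orders are Wiberg bond orders in the IAO basis, at B3LYP-D3(BJ)/def2-SVP.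

Charges come next, with S7 with a charge of 0.35 e at the reactant end of the path and S7 with a charge of 0.11 e at the transition state. The same pair for the ring oxygen is O2 with a charge of -0.30 e at the reactant end of the path and O2 with a charge of -0.44 e at the transition state.

Turning to the breaking bonds at the saddle point, the bond order of C1-O2 at the transition state, 0.27, is smaller than that of S7-C5, 0.53. C1-O2 stands at 74% of its change in bond order at the transition state, and S7-C5 stands at 50% of its change in bond order. On average the two breaking bonds stand at 62% of their change in bond order. In the two fragments taking shape, the same structure carries a bond order of 2.22 for C1-N9 and a bond order of 1.54 for C5-O2.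

The motion over the saddle tells its part of the story. Of the stretching of the two breaking bonds in the imaginary mode, C1-O2 makes up 60%. Along the path S7-C5 lags behind C1-O2, and the calculation has a synchronicity of 0.80 at the transition state.

That leaves the place of the saddle point on the path. The blind forecast that the transition state would be central does not hold: the transition state is late.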